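The forecaster's first thought on seeing `C=[CH:5][O:3][C:9](C)=O` beside `C[CH:9]=O` and `C=[C:5]=[O:3]` concerned the ring of reacting atoms. The forecaster reasoned that a hydrogen handed across so small a ring should be costly. It reasoned that H5 would have to leave a firm bond on a vinylic carbon, and that it would arrive at the acyl carbon much as a hydride arrives at an acylium-like centre. The forecaster thought that no lone pair and no good acceptor orbital would be lined up to help. It expected a barrier in the range of other four-centre eliminations, because the acyl carbon-oxygen bond should be largely broken before the hydrogen could bridge. The forecaster pictured the transition state as an acetyl fragment weakly bound to a nascent ketene. C9-O3 was expected to be strongly stretched there, and H5 was expected to be only partly handed over to C9. The forecaster judged that the transition state would be late, since it expected a product side high in energy and a heavy-atom bond strongly cleaved.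

What can be read off the drawings without any guessing? In the reactant H5 sits on C5, and O3 joins C5 to C9. In the products the former H5 sits on C9, and C5 and O3 belong to a molecule of their own. C9-H5 forms, while C5-H5 breaks and C9-O3 breaks. The reacting atoms C5, H5, C9 and O3 form a ring of four atoms at the transition state. Before any figure is trusted, a sceptic asks where it comes from.

The RGD1 data set reports no path followed from this saddle point at a DFT level; it assigned the saddle point to this reaction with a trained classifier. The saddle point and the energies are the set's: electronic energies at B3LYP-D3/TZVP in the gas phase, each side as the set optimised it, each molecule on its own. Ours, at B3LYP-D3(BJ)/def2-SVP on the set's geometries, are the bond orders (Wiberg, IAO basis) and the IAO charges.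

The first thing to know is the distance between the acyl carbon and the ester oxygen. The optimised saddle point has C9-O3 measuring 2.03 Å at the transition state. For this bond, the forecast of 2.00 Å for C9-O3 came out 0.03 Å too short, which counts as a hit.

Where, then, is the hydrogen? In the same structure one finds C9-H5 measuring 1.47 Å. The forecast of 1.45 Å for C9-H5 came out 0.02 Å too short, which counts as a hit. How does that distance stand against the one to the carbon that gives H5 up? C9-H5 at the transition state, 1.47 Å, is longer than C5-H5, 1.28 Å.

Lengths alone say nothing about bonding that can be compared across different kinds of bond. What is needed next is each bond's share of its own change between reactant and product. For the carbon-oxygen bond, C9-O3 stands at 74% of its change in bond order at the transition state. For the two bonds to hydrogen, C9-H5 stands at 35% of its change in bond order, and C5-H5 stands at 44% of its change in bond order. Set against each of them in turn, C9-O3 is further along than C9-H5 at the transition state, and at the transition state, C9-O3 is further along than C5-H5. The tightening bond of the ketene part shows a C5-O3 bond order of 1.39 at the transition state.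

What does this amount to for the saddle point as a whole? Over the set, the three forming and breaking bonds have made 51% of their change in bond order on average. On the question of position, the blind forecast that the transition state would be late does not hold: this is a central transition state.

Only the energies remain to be asked for. How do the two sides stand to one another? The fragmentation comes with a reaction energy of 23.2 kcal/mol. How high is the way back? The back reaction faces a 47.5 kcal/mol reverse barrier above the separate products. And how high is the forward climb? The calculation finds a barrier of 70.7 kcal/mol above the reactant. As to this height, the blind forecast of 80.0 kcal/mol for the barrier came out 9.3 kcal/mol too high.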